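Start at the reactant end of the path, where every bond is still as drawn on the left: `C1CC1[N+:2](=[CH2:8])[O-:1].Fc1cc(F)cc([C:6]#[N:5])c1>>Fc1cc(F)cc([C:6]2=[N:5][CH2:8][N:2](C3CC3)[O:1]2)c1`. The step drawn here, read from left to right, is a 1,3-dipolar cycloaddition of a nitrone to a nitrile.

The nitrone is `[CH2:8]=[N+:2]([O-:1])C1CC1`. Its reacting chain runs O1, N2, C8. O1 carries the formal negative charge and bears no further group. N2 carries the formal positive charge and bears a cyclopropyl group. C8 is a methylene end, with two hydrogens and a double bond to N2. So the one substituent on this chain sits on the middle atom, and both ends of the chain are open.

The nitrile is `[N:5]#[C:6]c1cc(F)cc(F)c1`. Its reacting atoms are C6 and N5, joined by a triple bond. N5 is the bare end of the cyano group, with no substituent. C6 bears an aromatic ring, and that ring has a fluorine on each of the two carbons meta to the point of attachment. The other ring positions carry hydrogen.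

Now read across the arrow. Two bonds form: C8-N5, from the methylene carbon to the nitrile nitrogen, and O1-C6, from the nitrone oxygen to the nitrile carbon. Each end of the nitrone chain thus takes one end of the cyano group. C8-N2 drops to a single bond. N5-C6 drops to a double bond. Nothing leaves: every atom of both molecules ends up in the product, `Fc1cc(F)cc(C2=NCN(C3CC3)O2)c1`.

That product has a five-membered ring, which runs C6, N5, C8, N2, O1 and back to C6. The formal charges of the nitrone are gone. C6 still bears the difluorinated aromatic ring and now also has O1 as a neighbour. N2 still bears the cyclopropyl group and sits between O1 and C8. C8 is now a methylene group between two nitrogens, N2 and N5.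

Between these two ends of the path, at the saddle point, the reacting atoms O1, N2, C8, N5 and C6 form a ring of five atoms.

How far a bond has come means the share that it has made of its change in Wiberg bond order between the path's two ends; energies are electronic, at B3LYP-D3(BJ)/def2-SVP, in the gas phase, counted from the complex of the two partners. This step's barrier is 18.8 kcal/mol and its reaction energy -16.6 kcal/mol. The saddle point in numbers: C8-N5 2.02 Å (bond order 0.41) and O1-C6 1.90 Å (bond order 0.42). 41%: so far, on the mean, the two forming bonds have come at the saddle point; over 57 steps of the class, computed alike, the median is 40%, and the middle eight tenths run from 36% to 42%: this step lies at the upper edge of that span, within a point of its end. Cut in two at their median reaction energy, -16.6 kcal/mol, these steps part so: the more downhill half has its saddle points at a median of 39%, the other half at 41%: in this class the bonds have come less far at the saddle points of the more downhill steps; this step is of the more downhill half. Beside two other classes computed alike, from the most downhill on, each with its median reaction energy and the median of how far the bonds have come at its saddle points: a Curtius rearrangement, 222 steps: -47.6 kcal/mol, 34%; this step's class, 57 steps: -16.6 kcal/mol, 40%; a four-centre beta-elimination of a 2-substituted ethylsilane, 81 steps: -6.6 kcal/mol, 54%. Eight of ten or more of the steps of this step's class keep within 4 points of its median; allow for as much on a next step of the class; less far the more downhill that next step is. At the more reliable ωB97M-V/def2-TZVP the median reaction energy for the Curtius rearrangement would be about -56 kcal/mol in place of -47.6 kcal/mol.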